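`FC(F)(F)C(F)(F)[C:3]([CH2:9][CH2:4][CH:2]=[CH2:1])=[CH2:6]`

Notes to self on this one: read the groups off the drawing. C3 carries a pentafluoroethyl group: the carbon bound directly to C3 bears two fluorines, and that carbon in turn bears a trifluoromethyl group. Of the six reacting carbons, C3 is the one with a substituent. The other five have just hydrogens and their chain neighbours: C1 and C6 are methylene ends, C4 and C9 are methylene links, and C2 has a single hydrogen. C3 is bonded to both C6 and C9, so the pentafluoroethyl group stands one atom away from C6 and one atom away from C9.

The step as drawn runs `FC(F)(F)C(F)(F)[C:3]([CH2:9][CH2:4][CH:2]=[CH2:1])=[CH2:6]>>FC(F)(F)C(F)(F)[C:3](=[CH2:9])[CH2:6][CH2:1][CH:2]=[CH2:4]`.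

As drawn, from left to right, this step is a Cope rearrangement.

Walk along the reactant, which is an open chain of six carbons with the fluorinated group as its one branch. C6 is double-bonded to C3, C3 is singly bonded to C9, C9 to C4 and C4 to C2, and C2 is double-bonded to C1. The two double bonds sit at the two ends of the chain, and the two methylene links sit in its middle.

Now the changes. C1-C6 forms, which joins the two methylene ends. C4-C9 breaks, which cuts the chain between the two methylene links. C2-C4 rises to a double bond. C9-C3 rises to a double bond. C1-C2 drops to a single bond. C3-C6 drops to a single bond. So one bond forms, one breaks, and the other four change order.

In the product, C9 is the methylene end on C3 and C6 has become a chain link. C4 is the methylene end on C2 and C1 has become a chain link. So C6 and C9 trade roles, and C1 and C4 trade roles. C2 keeps its single hydrogen, and the pentafluoroethyl group stays on C3 throughout. Strip off the labels and both sides are the same molecule, `C=CCCC(=C)C(F)(F)C(F)(F)F`.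

At the saddle point the reacting atoms C1, C2, C4, C9, C3 and C6 form a ring of six atoms, a chair.

How far a bond has come means the share that it has made of its change in Wiberg bond order between the path's two ends; energies are electronic, at B3LYP-D3(BJ)/def2-SVP, in the gas phase, counted from the minimum at the reactant end of the path. The barrier comes to 29.4 kcal/mol, the reaction energy to 0.0 kcal/mol. The saddle point has C1-C6 at 2.01 Å (bond order 0.52) and C4-C9 at 2.01 Å (bond order 0.52). There the two forming and breaking bonds have come 50% of their way on the mean; in its class, 509 steps computed alike, the median is 49% and eight of ten lie between 47% and 53%: this step lies inside that span. Of these steps the half with a reaction energy of -2.0 kcal/mol or under has its saddle points at a median of 48%, the other half at 50%: in this class the bonds have come less far at the saddle points of the steps with the lower reaction energies; this step is of the half with the higher reaction energies. Beside two other classes computed alike, from the most downhill on, each with its median reaction energy and the median of how far the bonds have come at its saddle points: 405 steps of the kind a 1,3-dipolar cycloaddition of a sulfine (a thiocarbonyl oxide) to an alkyne: -57.5 kcal/mol, 30%; 43 steps of the kind a 4 pi electrocyclic ring closure of a pentadienyl cation: -19.5 kcal/mol, 29%; this step's own class, 509 steps: -2.0 kcal/mol, 49%. Eight of ten or more of the steps of this step's class keep within 4 points of its median; allow for as much on a next step of the class; less far the lower that next step's reaction energy. At the more reliable ωB97M-V/def2-TZVP the median reaction energy for the 1,3-dipolar cycloaddition of a sulfine to an alkyne would be about -50 kcal/mol in place of -57.5 kcal/mol.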